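`Fc1cccc([N:9]=[N+:2]=[N-:1])c1.FC(F)C[C:6]#[CH:5]`

Look at the drawing before anything else. N9 of the azide carries a benzene ring with a fluorine meta to the azide, and N1 stands at the far end of the chain of three nitrogens. On the alkyne, C5 carries only a hydrogen and C6 carries the difluoroethyl group. The whole step is drawn as `Fc1cccc([N:9]=[N+:2]=[N-:1])c1.FC(F)C[C:6]#[CH:5]>>Fc1cccc(-[n:9]2[n:2][n:1][c:6](CC(F)F)[cH:5]2)c1`.

The step drawn here, read from left to right, is a 1,3-dipolar cycloaddition of an azide to an alkyne.

The bond N9-C5 forms, and the bond N1-C6 forms. The product `Fc1cccc(-n2cc(CC(F)F)nn2)c1` has a triazole ring of five atoms, with the aryl group on one nitrogen and the difluoroethyl group on a ring carbon.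

From these structures the forecaster reasoned that neither partner would be strongly polarized. It thought the fluorine and the difluoroethyl group would activate only weakly, and it expected a large frontier-orbital gap. The forecaster concluded that the addition should be sluggish and demand heating. The forecaster reasoned that the step would trade one carbon-carbon pi bond and one nitrogen-nitrogen pi bond for two new sigma bonds and a triazole ring. It expected that trade to be strongly exothermic.

Now the height of the climb needs a number. Unless something else is named, an energy here is an electronic energy at ωB97M-V/def2-TZVP on geometries from B3LYP-D3(BJ)/def2-SVP in the gas phase and a barrier is counted from the separated molecules. The saddle point lies at a barrier of 19.8 kcal/mol in electronic energy above the separated molecules at ωB97M-V/def2-TZVP//B3LYP-D3(BJ)/def2-SVP in the gas phase. On the height of the climb, the blind forecast of 26.0 kcal/mol for the barrier in electronic energy above the separated molecules at ωB97M-V/def2-TZVP//B3LYP-D3(BJ)/def2-SVP in the gas phase turned out 6.2 kcal/mol too high.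

A chemist planning a reaction will meet this barrier under several names, so it pays to walk through them, starting from the bare electronic figure. With zero-point energy the saddle point comes to a barrier of 20.4 kcal/mol in electronic energy with zero-point energy above the separated molecules at ωB97M-V/def2-TZVP//B3LYP-D3(BJ)/def2-SVP in the gas phase. Going from electronic energy to electronic energy with zero-point energy at B3LYP-D3(BJ)/def2-SVP in the gas phase moves the barrier, counted from the separated molecules, by 0.6 kcal/mol: the two values count as about the same. In enthalpy it stands at a barrier of 20.2 kcal/mol in enthalpy above the separated molecules at ωB97M-V/def2-TZVP//B3LYP-D3(BJ)/def2-SVP in the gas phase. Going from electronic energy to enthalpy at B3LYP-D3(BJ)/def2-SVP in the gas phase moves the barrier, counted from the separated molecules, by 0.4 kcal/mol: the two values count as about the same.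

The free energy of activation is the difference in free energy between the saddle point and the separated molecules, the quantity that enters the rate of the step. In free energy the climb comes to a barrier of 32.3 kcal/mol in free energy (harmonic, 1 atm) above the separated molecules at ωB97M-V/def2-TZVP//B3LYP-D3(BJ)/def2-SVP in the gas phase. Going from electronic energy to free energy (harmonic, 1 atm) at B3LYP-D3(BJ)/def2-SVP in the gas phase raises the barrier, counted from the separated molecules, by 12.5 kcal/mol. A change of standard state brings a barrier of 30.4 kcal/mol in free energy (harmonic, 1 M) above the separated molecules at ωB97M-V/def2-TZVP//B3LYP-D3(BJ)/def2-SVP in the gas phase. A separate treatment of the low modes brings a barrier of 33.9 kcal/mol in free energy (low modes after Grimme, 1 atm) above the separated molecules at ωB97M-V/def2-TZVP//B3LYP-D3(BJ)/def2-SVP in the gas phase. The standard state changes once again in a barrier of 32.0 kcal/mol in free energy (low modes after Grimme, 1 M) above the separated molecules at ωB97M-V/def2-TZVP//B3LYP-D3(BJ)/def2-SVP in the gas phase.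

Keep the structures and change the method. Level after level on the same structures (the saddle point and the minima on both sides, from B3LYP-D3(BJ)/def2-SVP), the barrier in electronic energy above the separated molecules in the gas phase reads 13.7 kcal/mol at B3LYP-D3(BJ)/def2-SVP, 12.5 kcal/mol at B3LYP-D3(BJ)/6-31G(d), 18.0 kcal/mol at M06-2X/6-31G(d), 22.4 kcal/mol at M06-2X/def2-TZVP and 19.8 kcal/mol at ωB97M-V/def2-TZVP. Set against the geometries' own method, from B3LYP-D3(BJ)/def2-SVP to B3LYP-D3(BJ)/6-31G(d)//B3LYP-D3(BJ)/def2-SVP the barrier, counted from the separated molecules, falls by 1.2 kcal/mol; both barriers are in electronic energy in the gas phase. In a second comparison, from B3LYP-D3(BJ)/def2-SVP to M06-2X/6-31G(d)//B3LYP-D3(BJ)/def2-SVP the barrier, counted from the separated molecules, rises by 4.3 kcal/mol; both barriers are in electronic energy in the gas phase. In the third, from B3LYP-D3(BJ)/def2-SVP to M06-2X/def2-TZVP//B3LYP-D3(BJ)/def2-SVP the barrier, counted from the separated molecules, rises by 8.7 kcal/mol; both barriers are in electronic energy in the gas phase.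

The product side comes next. The calculation gives a reaction energy of -69.0 kcal/mol in electronic energy between the minima at the two ends of the path at ωB97M-V/def2-TZVP//B3LYP-D3(BJ)/def2-SVP in the gas phase. The path also carries a reaction energy of -67.4 kcal/mol in electronic energy between the minima at the two ends of the path at B3LYP-D3(BJ)/def2-SVP in the gas phase. The molecules show a reaction energy of -73.0 kcal/mol in electronic energy between the separate, relaxed molecules of the two sides at ωB97M-V/def2-TZVP//B3LYP-D3(BJ)/def2-SVP in the gas phase. The blind forecast of -56.0 kcal/mol for the reaction energy in electronic energy between the separate, relaxed molecules of the two sides at ωB97M-V/def2-TZVP//B3LYP-D3(BJ)/def2-SVP in the gas phase turned out 17.0 kcal/mol too high.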